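`FC(F)[c:12]1[c:1]([O:10][CH2:6][CH:8]=[CH2:4])[cH:2]c[cH:3][cH:7]1`

Two bonds carry this rearrangement: C12-C4 forms and O10-C6 breaks. In the reactant `FC(F)[c:12]1[c:1]([O:10][CH2:6][CH:8]=[CH2:4])[cH:2]c[cH:3][cH:7]1`, O10 links the ring carbon C1 to the allyl chain made of C6, C8 and C4, and the neighbouring ring carbon C12 bears the difluoromethyl group. The terminal carbon C4 has to reach C12 while C6 leaves O10. The drawn structures show what goes along with this. C1-O10 rises to a double bond, and so does C6-C8. C8-C4 drops to a single bond. In the product `FC(F)[C@:12]1([CH2:4][CH:8]=[CH2:6])[C:1](=[O:10])[CH:2]=C[CH:3]=[CH:7]1`, C12 has four single bonds, one of them to the difluoromethyl group, and the six-membered carbon ring keeps two double bonds beside the new carbonyl group.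

The atoms C12, C1, O10, C6, C8 and C4 close a ring of six at the transition state, which the optimised structure has as a boat. The change reaches beyond that ring, into the bonds C7-C12, C1-C2 and C3-C7 of the carbocycle.

How high is the saddle point of this step? The question has no single number for an answer until a convention is fixed. From which minimum is the count taken? What do other levels give for the same geometries? What does a continuum medium do to the result?

The convention of this discussion comes first: barriers are counted from the reactant at its lowest located minimum; unless something else is named they are given in electronic energy, in the gas phase, at ωB97M-V/def2-TZVP//B3LYP-D3(BJ)/def2-SVP. On that footing the calculation finds a barrier in electronic energy above the reactant at its lowest located minimum at ωB97M-V/def2-TZVP//B3LYP-D3(BJ)/def2-SVP in the gas phase that comes to 44.7 kcal/mol.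

The starting point of the count is the next matter. The path that leads back from the saddle point ends in a minimum of its own. The same saddle point then shows a barrier in electronic energy above the minimum at the reactant end of the path at ωB97M-V/def2-TZVP//B3LYP-D3(BJ)/def2-SVP in the gas phase that comes to 42.7 kcal/mol.

Next comes the level of theory. In the comparison of levels, keeping the structures of the saddle point and of the minima on both sides as B3LYP-D3(BJ)/def2-SVP gave them, the barrier in electronic energy above the reactant at its lowest located minimum in the gas phase is 37.8 kcal/mol at B3LYP-D3(BJ)/def2-SVP, 36.0 kcal/mol at B3LYP-D3(BJ)/6-31G(d), 42.6 kcal/mol at ωB97X-D/6-311+G(d,p) and 44.7 kcal/mol at ωB97M-V/def2-TZVP. Taken against the level of the geometries, going from B3LYP-D3(BJ)/def2-SVP to B3LYP-D3(BJ)/6-31G(d)//B3LYP-D3(BJ)/def2-SVP, in electronic energy in the gas phase, lowers the barrier, counted from the reactant at its lowest located minimum, by 1.9 kcal/mol. With the other functional, going from B3LYP-D3(BJ)/def2-SVP to ωB97X-D/6-311+G(d,p)//B3LYP-D3(BJ)/def2-SVP, in electronic energy in the gas phase, raises the barrier, counted from the reactant at its lowest located minimum, by 4.7 kcal/mol.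

The medium remains. For the first model of acetonitrile, going from the gas phase to a conductor-like polarizable continuum model of acetonitrile at B3LYP-D3(BJ)/def2-SVP, in electronic energy, lowers the barrier, counted from the reactant at its lowest located minimum, by 1.8 kcal/mol. For the second model of the same solvent, going from the gas phase to the SMD (solvation model based on density) continuum model of acetonitrile at B3LYP-D3(BJ)/def2-SVP, in electronic energy, lowers the barrier, counted from the reactant at its lowest located minimum, by 1.2 kcal/mol. As for toluene, going from the gas phase to the SMD (solvation model based on density) continuum model of toluene at B3LYP-D3(BJ)/def2-SVP, in electronic energy, moves the barrier, counted from the reactant at its lowest located minimum, by 0.5 kcal/mol, which counts as about the same.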